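Bonds to account for in `CO[B:8](OC)[CH2:7][C:6]#[CH:1].c1coc(C[CH:4]=[O:9])n1>>CO[B:8](OC)[O:9][C@H:4](Cc1ncco1)[CH:1]=[C:6]=[CH2:7]`: C1-C4 and B8-O9 form, and C7-B8 breaks. The step drawn here, read from left to right, is a propargylboration of an aldehyde, in which the far end of the triple bond takes the carbonyl carbon over a ring of six. The boron compound on the left has B8 carrying two methoxy groups and a propargyl chain. In that chain, C7 is the methylene carbon bonded to boron, C6 is the inner alkyne carbon, and C1 is the terminal alkyne carbon with its one hydrogen. The partner is an aldehyde: C4 is the carbonyl carbon, double-bonded to O9, and its other two substituents are a hydrogen and a methylene group. That methylene group links the aldehyde to an oxazole, a five-membered ring of three carbons, one oxygen and one nitrogen, at the ring carbon between the oxygen and the nitrogen. The right side is a single molecule, a borate ester. B8 there has three oxygens on it, two from the methoxy groups plus O9, and no carbon. C4 has four different substituents: hydrogen, O9, the methylene group leading to the oxazole, and C1. The drawing gives C4 one defined configuration. C1 is the substituted end of an allene running through C1, C6 and C7, and C7 is its terminal methylene end. O9-C4 drops to a single bond. C1-C6 drops to a double bond, and C6-C7 rises to a double bond. The two levels differ in how the energy is computed, not in the structures: the geometries are those of B3LYP-D3(BJ)/def2-SVP; by reaction energy is meant the difference between the separate, relaxed molecules of the two sides; the comparison is of electronic energies in the gas phase. This step's reaction energy reads -52.1 kcal/mol at B3LYP-D3(BJ)/def2-SVP and -46.0 kcal/mol at B3LYP-D3(BJ)/def2-TZVP: the reaction energy shifts by +6.1 kcal/mol. In this class, with 34 steps counted, the median shift is +5.3 kcal/mol and eight of ten fall between +4.8 kcal/mol and +6.3 kcal/mol; this step, one of those counted, lies inside that span. Given a further step of the class, add 5.3 kcal/mol to its reaction energy at B3LYP-D3(BJ)/def2-SVP to estimate the one at B3LYP-D3(BJ)/def2-TZVP, usually to within 1.0 kcal/mol, that span's farthest reach from its median; it is the shift's spread that the margin measures: how near either level comes to the true value is another matter. On this step: -52.1 kcal/mol plus 5.3 kcal/mol gives -46.8 kcal/mol, against -46.0 kcal/mol at B3LYP-D3(BJ)/def2-TZVP, 0.8 kcal/mol away, inside the margin.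

How often such an estimate holds was counted on some computed cases of the class; for further cases it may hold less often.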